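Six atoms make up the ring in which the bonds change, and the drawn reaction shows them: `Fc1c(F)c(F)c(S[C:9]([O:8][CH2:1][CH:6]=[CH2:7])=[S:2])c(F)c1F>>Fc1c(F)c(F)c(S[C:9](=[O:8])[S:2][CH2:7][CH:6]=[CH2:1])c(F)c1F`. Going round, they are S2, C9, O8, C1, C6 and C7. S2-C7 is the new bond that closes this ring, and O8-C1 breaks. C9-O8 rises to a double bond and S2-C9 drops to a single bond, while C1-C6 rises to a double bond and C6-C7 drops to a single bond. At the saddle point the six reacting atoms form a chair. As drawn, from left to right, this step is a concerted [3,3] rearrangement of an O-allylic thiono compound to the S-allylic thiolo compound.

How high is the barrier of this step? A sceptic wants three things settled before accepting any figure. Which kind of energy is meant? From which zero is it counted? At which level of theory is it taken? The convention has to come first. Barriers are counted from the reactant at its lowest located minimum; unless something else is named they are given in electronic energy, in the gas phase, at ωB97M-V/def2-TZVP//B3LYP-D3(BJ)/def2-SVP. For this step the calculation gives a barrier of 28.0 kcal/mol in electronic energy above the reactant at its lowest located minimum at ωB97M-V/def2-TZVP//B3LYP-D3(BJ)/def2-SVP in the gas phase.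

That figure is bare electronic energy. What happens once the vibrations of the molecule enter? The step then has a barrier of 26.7 kcal/mol in electronic energy with zero-point energy above the reactant at its lowest located minimum at ωB97M-V/def2-TZVP//B3LYP-D3(BJ)/def2-SVP in the gas phase. The next entry is a barrier of 26.4 kcal/mol in enthalpy above the reactant at its lowest located minimum at ωB97M-V/def2-TZVP//B3LYP-D3(BJ)/def2-SVP in the gas phase.

The free energy of activation is the free energy of the saddle point minus that of the starting minimum, the quantity on which a rate constant depends. For this step the calculation finds a barrier of 27.8 kcal/mol in free energy (harmonic, 1 atm) above the reactant at its lowest located minimum at ωB97M-V/def2-TZVP//B3LYP-D3(BJ)/def2-SVP in the gas phase. Does the choice of standard state touch that figure? The other choice gives a barrier of 27.8 kcal/mol in free energy (harmonic, 1 M) above the reactant at its lowest located minimum at ωB97M-V/def2-TZVP//B3LYP-D3(BJ)/def2-SVP in the gas phase. And what of the low modes? Their separate treatment leads to a barrier of 27.3 kcal/mol in free energy (low modes after Grimme, 1 atm) above the reactant at its lowest located minimum at ωB97M-V/def2-TZVP//B3LYP-D3(BJ)/def2-SVP in the gas phase. With the standard state changed once more, the step has a barrier of 27.3 kcal/mol in free energy (low modes after Grimme, 1 M) above the reactant at its lowest located minimum at ωB97M-V/def2-TZVP//B3LYP-D3(BJ)/def2-SVP in the gas phase.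

Every figure so far comes from one level on one set of geometries. What do other levels make of the same structures? Keeping the structures of the saddle point and of the minima on both sides as B3LYP-D3(BJ)/def2-SVP gave them, the barrier in electronic energy above the reactant at its lowest located minimum in the gas phase is 22.7 kcal/mol at B3LYP-D3(BJ)/def2-SVP, 27.7 kcal/mol at M06-2X/6-311+G(d,p), 26.2 kcal/mol at PBE0-D3(BJ)/def2-SVP, 29.4 kcal/mol at ωB97X-D/def2-SVP and 28.0 kcal/mol at ωB97M-V/def2-TZVP. How far does each one stand from the level that supplied the geometries? Going from B3LYP-D3(BJ)/def2-SVP to PBE0-D3(BJ)/def2-SVP//B3LYP-D3(BJ)/def2-SVP, in electronic energy in the gas phase, raises the barrier, counted from the reactant at its lowest located minimum, by 3.5 kcal/mol. Next, going from B3LYP-D3(BJ)/def2-SVP to M06-2X/6-311+G(d,p)//B3LYP-D3(BJ)/def2-SVP, in electronic energy in the gas phase, raises the barrier, counted from the reactant at its lowest located minimum, by 5.0 kcal/mol. Finally, going from B3LYP-D3(BJ)/def2-SVP to ωB97X-D/def2-SVP//B3LYP-D3(BJ)/def2-SVP, in electronic energy in the gas phase, raises the barrier, counted from the reactant at its lowest located minimum, by 6.7 kcal/mol.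

Where does the step lead? The step has a reaction energy of -12.7 kcal/mol in electronic energy between the minima at the two ends of the path at B3LYP-D3(BJ)/def2-SVP in the gas phase. The path shows a reaction energy of -12.8 kcal/mol in electronic energy between the minima at the two ends of the path at ωB97M-V/def2-TZVP//B3LYP-D3(BJ)/def2-SVP in the gas phase.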